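The one bond that has to be made in `C[C:6](=[CH2:8])[CH-:1][N+:4]#[C:9]c1ccccc1F>>C[C:6]1=[CH:1][N:4]=[C:9](c2ccccc2F)[CH2:8]1` is C9-C8; every other pair of bonded atoms stays bonded. As drawn, from left to right, this step is a 1,5-electrocyclisation of a C-vinyl nitrile ylide. In the reactant, C9 carries the fluorophenyl ring and is triply bonded to N4, which bears the formal positive charge. C1 holds a single hydrogen, bears the formal negative charge and links N4 to C6. C6 carries the methyl group and is doubly bonded to C8, the methylene end of the chain. Closing C9-C8 joins the two ends of this chain. The ring of the product has five atoms, one of them nitrogen. The bonds inside the chain are redrawn in the same step: C6-C8 drops to a single bond and C1-C6 rises to a double bond. C9-N4, drawn triple in the reactant, is drawn double in the product, and C1-N4 is drawn single on both sides.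

Several questions are open. How close are C9 and C8 at the saddle point, and how far has the new bond come there? What has happened by then to the bonds inside the chain? Does the charge on either end of the new bond change on the way to the saddle point? How high is the barrier, and where does the step end?

Bond orders are Wiberg bond orders in the IAO basis and charges are IAO charges, at B3LYP-D3(BJ)/def2-SVP. The optimised transition state has a C9-C8 distance of 2.45 Å at the transition state, and the path closes the ring at a C9-C8 distance of 1.51 Å at the product end of the path. The new bond shows a C9-C8 bond order of 0.30 at the transition state. C9-C8 has covered 24% of the way to its product bond order, and this is an early transition state. Along the carbon backbone, the same structure shows a C6-C8 bond order of 1.57 at the transition state and a C1-C6 bond order of 1.29. The two bonds to nitrogen show a C9-N4 bond order of 1.84 and a C1-N4 bond order of 1.42. Along the path the bonds change in one stage.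

Now the two ends of the new bond. The reactant has a charge of -0.04 e on C9 at the reactant end of the path and a charge of -0.33 e on C8. The saddle point has a charge of 0.03 e on C9 at the transition state and a charge of -0.33 e on C8.

The energies remain. Energies are given in enthalpy at ωB97M-V/def2-TZVP//B3LYP-D3(BJ)/def2-SVP in the gas phase, unless something else is named, and a barrier is counted from the reactant at its lowest located minimum. The calculation finds a barrier above the reactant at its lowest located minimum, in enthalpy at ωB97M-V/def2-TZVP//B3LYP-D3(BJ)/def2-SVP in the gas phase that comes to 10.8 kcal/mol. The computed path ends with a -49.7 kcal/mol reaction energy between the reactant and the product, each at its lowest located minimum, in enthalpy at ωB97M-V/def2-TZVP//B3LYP-D3(BJ)/def2-SVP in the gas phase.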